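`C[C:3](=[CH2:8])[O:4][CH2:7][C:1]#[C:9]c1cccc(C#N)c1`

Let us start with what stands on the board. C3 carries a methyl group, the ether oxygen O4 and a double bond to the methylene end C8. O4 is joined to the methylene carbon C7, and C7 to the alkyne carbon C1. The triple-bond partner of C1 is C9, which bears an aryl ring with a cyano group in the meta position. We write the step out in full: `C[C:3](=[CH2:8])[O:4][CH2:7][C:1]#[C:9]c1cccc(C#N)c1>>C[C:3]([CH2:8][C:9](c1cccc(C#N)c1)=[C:1]=[CH2:7])=[O:4]`. The step drawn here, read from left to right, is a propargyl Claisen-type [3,3]-sigmatropic rearrangement to an allene.

Comparing the two sides, we see that C8-C9 forms and O4-C7 breaks. C3-O4 rises to a double bond, C8-C3 drops to a single bond, C7-C1 rises to a double bond, and C1-C9 drops from a triple to a double bond. At the transition state the reacting atoms form a ring of six atoms.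

What would we look for from these structures alone? The forecaster reasoned that the whole change would pass through one cyclic transition state and that the path should run in one stage with no intermediate. The forecaster argued that a strong carbon-oxygen bond would have to loosen before the new carbon-carbon bond and the carbonyl paid back. It thought an alkyne carbon would be a less willing acceptor than the end of an allyl unit. The forecaster expected the methyl group on C3 to help the developing carbonyl and the aryl ring on C9 to help that carbon take the incoming one. The forecaster reasoned that O4-C7 would change before C8-C9 because an alkyne acceptor should rehybridize late. It reasoned that the reorganisation of the bonds would be balanced, so the transition state should sit midway.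

Now we turn to the calculation. What follows is electronic energy at B3LYP-D3(BJ)/def2-SVP in the gas phase, with each barrier counted from the minimum at the reactant end of the path, wherever nothing else is named. Bond orders are Wiberg bond orders in the IAO basis.

We put a finger on C8-C9 and O4-C7. The point at 26% of the stretch of the path in which the bonds change has an electronic energy at B3LYP-D3(BJ)/def2-SVP in the gas phase of 21.5 kcal/mol above the minimum at the reactant end of the path, with 2.32 Å for C8-C9 (bond order 0.17), 1.58 Å for O4-C7 (0.77).

Where on that stretch does the transition state lie? 42% of the stretch of the path in which the bonds change lies before the transition state. The blind forecast that the transition state would be central holds: early or late is judged here by the bond orders: on average the two forming and breaking bonds have come 40% of their way at the transition state (early under 40%, late over 60%), which makes it central; the place on the way, in per cent of the stretch, is a second measure.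

How high is the saddle point? The calculation gives a barrier of 29.6 kcal/mol in electronic energy above the minimum at the reactant end of the path at ωB97M-V/def2-TZVP//B3LYP-D3(BJ)/def2-SVP in the gas phase. Along the path itself we have a barrier of 25.5 kcal/mol in electronic energy above the minimum at the reactant end of the path at B3LYP-D3(BJ)/def2-SVP in the gas phase. The blind forecast of 31.0 kcal/mol for the barrier in electronic energy above the minimum at the reactant end of the path at B3LYP-D3(BJ)/def2-SVP in the gas phase was 5.5 kcal/mol too high.

Do O4-C7 and C8-C9 change together or one after the other? O4-C7 is half changed at 46% of the stretch of the path in which the bonds change, and C8-C9 is half changed at 50% of that stretch. The blind forecast that O4-C7 would change before C8-C9 along the path stays open: the calculation does not settle it. The forecast that the path would run in one stage holds: along the path the bonds change in one stage.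

We return to C8-C9 and O4-C7 once more. The point at 76% of the stretch of the path in which the bonds change has an electronic energy at B3LYP-D3(BJ)/def2-SVP in the gas phase of 6.9 kcal/mol above the minimum at the reactant end of the path, with 1.75 Å for C8-C9 (bond order 0.81), 2.12 Å for O4-C7 (0.13). At 76% of that stretch the path is not yet at its end: the energy there lies 32.1 kcal/mol above the minimum at the product end of the path. The step has a -25.2 kcal/mol reaction energy in electronic energy between the minima at the two ends of the path at B3LYP-D3(BJ)/def2-SVP in the gas phase.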